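`C/[N+:4]([CH2-:6])=[CH:1]/C#N.CO[C:2](C)=[CH2:3]`

Two new bonds have to be made here, C1-C3 and C6-C2, and no bond has to be broken outright. The starting materials are `C/[N+:4]([CH2-:6])=[CH:1]/C#N` and `CO[C:2](C)=[CH2:3]`. In the first molecule N4 carries a formal positive charge and a methyl group, C6 is a methylene end drawn with a formal negative charge, and C1 bears the cyano group. In the second molecule C2 holds both a methoxy group and a methyl group, while C3 is a plain methylene end. C1 and C6 are both joined to N4, and C2 is joined to C3, so a ring closes and the product is `CO[C@@:2]1(C)[CH2:6][N:4](C)[C@@H:1](C#N)[CH2:3]1`. That ring has five members as drawn, one nitrogen and four carbons. In the drawn structures C3-C2 and N4-C1 each drop to a single bond. The transition state found for this pairing is the endo one. Endo and exo go by the alkene's methyl group here, and not by its ether group.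

What I want to know, reading this as someone who makes such compounds, is a plain thing. How high is the barrier? And does that question have one answer, or does the answer depend on how the energy of the same saddle point is evaluated?

A convention has to come before any energy: the level is ωB97M-V/def2-TZVP//B3LYP-D3(BJ)/def2-SVP in the gas phase and the energies are given in electronic energy, unless something else is named; a barrier is counted from the separated molecules. Under that convention the endo saddle point has a barrier of 9.8 kcal/mol in electronic energy above the separated molecules at ωB97M-V/def2-TZVP//B3LYP-D3(BJ)/def2-SVP in the gas phase.

Now the geometries stay fixed and only the method for the energy is exchanged. What does each method make of the same structures? Side by side, with the saddle point and the minima on both sides kept as optimised at B3LYP-D3(BJ)/def2-SVP, the barrier in electronic energy above the separated molecules in the gas phase comes to 5.8 kcal/mol at B3LYP-D3(BJ)/def2-SVP, 10.2 kcal/mol at M06-2X/def2-TZVP, 8.0 kcal/mol at PBE0-D3(BJ)/def2-TZVP, 11.6 kcal/mol at ωB97X-D/def2-TZVP and 9.8 kcal/mol at ωB97M-V/def2-TZVP.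

The same spread can be read as shifts against the method that supplied the geometries. For one functional, going from B3LYP-D3(BJ)/def2-SVP to PBE0-D3(BJ)/def2-TZVP//B3LYP-D3(BJ)/def2-SVP, in electronic energy in the gas phase, raises the barrier, counted from the separated molecules, by 2.2 kcal/mol. For another, going from B3LYP-D3(BJ)/def2-SVP to M06-2X/def2-TZVP//B3LYP-D3(BJ)/def2-SVP, in electronic energy in the gas phase, raises the barrier, counted from the separated molecules, by 4.4 kcal/mol. For a third, going from B3LYP-D3(BJ)/def2-SVP to ωB97X-D/def2-TZVP//B3LYP-D3(BJ)/def2-SVP, in electronic energy in the gas phase, raises the barrier, counted from the separated molecules, by 5.8 kcal/mol.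

That leaves the surroundings. What happens to the same barrier when the molecules are no longer on their own? To begin, going from the gas phase to a conductor-like polarizable continuum model of toluene at B3LYP-D3(BJ)/def2-SVP, in electronic energy, raises the barrier, counted from the separated molecules, by 1.9 kcal/mol. Next, going from the gas phase to the SMD (solvation model based on density) continuum model of toluene at B3LYP-D3(BJ)/def2-SVP, in electronic energy, raises the barrier, counted from the separated molecules, by 2.3 kcal/mol. Then, going from the gas phase to a conductor-like polarizable continuum model of acetonitrile at B3LYP-D3(BJ)/def2-SVP, in electronic energy, raises the barrier, counted from the separated molecules, by 3.6 kcal/mol. Finally, going from the gas phase to the SMD (solvation model based on density) continuum model of acetonitrile at B3LYP-D3(BJ)/def2-SVP, in electronic energy, raises the barrier, counted from the separated molecules, by 3.7 kcal/mol.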